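As drawn in `CC(C)[C:7]#[N+:6][O-:1].CO[C:3]#[CH:4]>>CO[c:3]1[o:1][n:6][c:7](C(C)C)[cH:4]1`, an isopropyl group sits on C7 and a methoxy group on C3, while C4 carries one hydrogen and O1 is bonded to N6 alone. As drawn, from left to right, this step is a 1,3-dipolar cycloaddition of a nitrile oxide to an alkyne. The nitrile oxide `CC(C)[C:7]#[N+:6][O-:1]` joins C7 to N6 by a triple bond and N6 to O1 by a single bond, with a formal positive charge on N6 and a formal negative charge on O1. The alkyne `[CH:4]#[C:3]OC`, a methyl ether, has its triple bond between C3 and C4, and C4 is the terminal carbon. On the product side stands one molecule, the isoxazole `CO[c:3]1[cH:4][c:7](C(C)C)[n:6][o:1]1`, which has no formal charges. Its five-membered ring runs O1, N6, C7, C4, C3 and back to O1. Two bonds are new: C7-C4 joins the nitrile carbon to the terminal alkyne carbon, and O1-C3 joins the oxide oxygen to the other alkyne carbon. No pair of atoms bonded on the reactant side is parted on the product side. The triple bonds C7-N6 and C4-C3 of the reactants are double bonds in the product, with the ring written in localised bonds.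

The energies are electronic, in the gas phase; the two levels differ in how the energy is computed, not in the structures: the geometries are those of B3LYP-D3(BJ)/def2-SVP; each reaction energy is taken between the separate, relaxed molecules of the two sides. The reaction energy of this step is -89.2 kcal/mol at M06-2X/def2-TZVP, -94.6 kcal/mol at ωB97M-V/def2-TZVP: the reaction energy shifts by -5.4 kcal/mol. In this class, with 231 steps counted, the shift has its median at -4.8 kcal/mol; -5.4 kcal/mol to -3.9 kcal/mol holds eight of ten; this step, one of those counted, lies at the lower end of that span. As to a further step of the class, the reaction energy at ωB97M-V/def2-TZVP is estimated as the one at M06-2X/def2-TZVP less 4.8 kcal/mol; 0.9 kcal/mol is the margin, as far as that span reaches from the median; the margin tells how well the one level can stand in for the other in this class, not how accurate either is. Worked on this step, -89.2 kcal/mol less 4.8 kcal/mol makes -94.0 kcal/mol; the calculation at ωB97M-V/def2-TZVP has -94.6 kcal/mol, 0.6 kcal/mol away, inside the margin.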